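Bonds to make in `c1ccc([N+:9](=[CH2:1])[O-:6])cc1.C[C:3]#[CH:7]>>C[C:3]1=[CH:7][O:6][N:9](c2ccccc2)[CH2:1]1`: C1-C3 and O6-C7; none is drawn as breaking. The step drawn here, read from left to right, is a 1,3-dipolar cycloaddition of a nitrone to an alkyne. The nitrone, `[CH2:1]=[N+:9]([O-:6])c1ccccc1`, has a methylene carbon, C1, double-bonded to N9. N9 carries the formal plus charge and a phenyl ring, and O6, bonded to N9, carries the formal minus charge. The alkyne, `[CH:7]#[C:3]C`, is propyne: C3 carries the methyl group, C7 carries one hydrogen, and a triple bond joins the two. The methylene carbon C1 bonds to the methyl-bearing C3, and O6 bonds to the hydrogen-bearing C7. C1-N9 drops to a single bond. C3-C7 goes from triple to double and is the one double bond of the new ring in the product, `C[C:3]1=[CH:7][O:6][N:9](c2ccccc2)[CH2:1]1`. That five-membered ring runs C1, C3, C7, O6, N9 and back to C1. N9 ends up with three single bonds, to O6, C1 and the phenyl ring, and the product carries neither formal charge. Barriers are heights above the separated molecules; barriers are told in electronic energy, at B3LYP-D3(BJ)/def2-SVP; the structures are the gas-phase ones throughout, and a solvent model is laid on them in single-point calculations. This step has a barrier of 7.8 kcal/mol in the gas phase and one of 9.4 kcal/mol in a conductor-like polarizable continuum model of toluene; the shift with the change of medium is +1.6 kcal/mol. Taking the 474 counted steps of the class together, a median shift of +2.1 kcal/mol is found, and a span of +1.3 kcal/mol to +2.7 kcal/mol for eight of ten; this step belongs to those counted and lies within that span. With a further step of the class in view, add 2.1 kcal/mol to its barrier in the gas phase to estimate the one in the conductor-like model of toluene; the margin that goes with the estimate is 0.8 kcal/mol, the span's greatest distance from the median; that margin is on the change of medium alone. Carried out on this step, the rule gives 7.8 kcal/mol plus 2.1 kcal/mol, that is 9.9 kcal/mol, while the conductor-like model of toluene gives 9.4 kcal/mol, a distance of 0.5 kcal/mol, inside the margin; without the 2.1 kcal/mol of the rule the gap is 1.6 kcal/mol.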